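What the forecaster could see was the drawn structures, the list of bonds that change, the level and the medium. It could see no number of the calculation. The step under discussion is `C[C:3]1=[C:6](C)[CH2:4][N:7]=[N:9][CH2:2]1>>C[C:3]([C:6](C)=[CH2:4])=[CH2:2].[N:7]#[N:9]`. The step drawn here, read from left to right, is a retro-Diels-Alder loss of dinitrogen from a 3,6-dihydropyridazine to a diene.

The reactant is a ring of six atoms, running C3, C6, C4, N7, N9, C2 and back to C3. It has a double bond between C3 and C6 and another between N7 and N9. C3 and C6 each carry a methyl group, and C2 and C4 are the ring methylene carbons, each bonded to one nitrogen. Two bonds break, C4-N7 and C2-N9. N9-N7 rises to a triple bond, and the two nitrogens leave as `N#N`. In the carbon fragment C4-C6 and C3-C2 rise to double bonds, C6-C3 drops to a single bond, and what remains is the diene `C=C(C)C(=C)C`.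

The forecaster reasoned that the ring was symmetric and that the two breaking bonds should behave identically. The forecaster argued that forming the nitrogen-nitrogen triple bond gave a strong driving force and that the transition state should therefore sit early. The carbon-nitrogen bonds should then need only a limited stretch before the system was committed to fragmentation. The forecaster concluded that each of them should stretch by the same amount from its starting length. For the barrier, the forecaster judged that losing dinitrogen from a ring of this kind should be facile. The forecaster assumed that the methyl groups should lower the barrier a little. The forecaster also expected the zero-point correction to take a little off the electronic value because the two carbon-nitrogen stretching modes would soften.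

The discussion now turns to the calculation, and it stays with this single step. The carbon-nitrogen bonds come first, since they are the two that break. The optimised ring has a C4-N7 distance of 1.50 Å at the reactant end of the path and a C2-N9 distance of 1.50 Å. The next structure to examine is the highest point of the path. One of the two bonds comes to a C4-N7 distance of 1.83 Å at the transition state; the forecast of 2.02 Å for C4-N7 was 0.19 Å too long. The other comes to a C2-N9 distance of 1.83 Å; the forecast of 2.02 Å for C2-N9 was 0.19 Å too long.

Distances alone leave open how the electrons have moved, and the bond orders speak to that. Charges are IAO charges and bond orders are Wiberg bond orders in the IAO basis, at B3LYP-D3(BJ)/def2-SVP. The two breaking bonds stand with C4-N7 with a bond order of 0.59 at the transition state and C2-N9 with a bond order of 0.59. The carbon frame shows C4-C6 with a bond order of 1.28 and C3-C2 with a bond order of 1.28, beside C6-C3 with a bond order of 1.50. Between the two nitrogens the calculation has N9-N7 with a bond order of 2.35.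

The atoms of the breaking bonds can be read in the same way, each beside its own starting value. For the carbon end, the calculation has a charge of -0.19 e on C4 at the reactant end of the path and then a charge of -0.22 e on C4 at the transition state. For the nitrogen end, it has a charge of -0.10 e on N9 at the reactant end of the path and then a charge of -0.07 e on N9 at the transition state.

Next comes the question of how the two breaking bonds proceed. Along the path C4-N7 and C2-N9 change together. C4-N7 and C2-N9 are about equally far along at the transition state. The two breaking bonds have made 39% of their change in bond order on average at the transition state. The path has a single stage. On the position of this structure along the path, the blind forecast that the transition state would be early holds: this is an early transition state.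

The energies remain. Unless something else is named, an energy here is an electronic energy with zero-point energy at ωB97M-V/def2-TZVP on geometries from B3LYP-D3(BJ)/def2-SVP in the gas phase, and a barrier is counted from the minimum at the reactant end of the path. Between the two ends of the step the calculation places a -38.9 kcal/mol reaction energy in electronic energy with zero-point energy between the minima at the two ends of the path at ωB97M-V/def2-TZVP//B3LYP-D3(BJ)/def2-SVP in the gas phase. For the climb itself it yields a 13.1 kcal/mol barrier in electronic energy with zero-point energy above the minimum at the reactant end of the path at ωB97M-V/def2-TZVP//B3LYP-D3(BJ)/def2-SVP in the gas phase; the blind forecast of 22.0 kcal/mol for the barrier in electronic energy with zero-point energy above the minimum at the reactant end of the path at ωB97M-V/def2-TZVP//B3LYP-D3(BJ)/def2-SVP in the gas phase was 8.9 kcal/mol too high.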